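Start with the bonds in `C[S@:3](=[O:2])[C:9]1(CC#N)CCCCC[CH2:4]1>>C[S:3][OH:2].N#CC[C:9]1=[CH:4]CCCCC1`: H4-O2 forms, H4-C4 breaks, C9-S3 breaks, S3-O2 drops to a single bond, and C4-C9 rises to a double bond. What else can you read off the drawing? The reactant carries a seven-membered carbon ring. C9 is the ring carbon that bears S3 and a methylene arm ending in the cyano group, and C4 is its ring neighbour, the carbon that holds H4. So O2 has to take H4 from C4, and the sulfur leaves as a separate molecule, with the new double bond left behind in the ring.

The step drawn here, read from left to right, is a sulfoxide syn elimination.

Now, what should you ask about this step? How high is its saddle point? And what does "high" mean here, given that you can quote one saddle point in several kinds of energy? Every number below belongs to the same saddle point and the same reactant, and you will walk through the kinds of energy one at a time.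

For the energies to come, we fix the setting, unless another is named: electronic energy, ωB97M-V/def2-TZVP//B3LYP-D3(BJ)/def2-SVP, the gas phase, with a barrier measured from the reactant at its lowest located minimum.

So how high is the bare climb? The calculation finds a barrier that comes to 31.3 kcal/mol in electronic energy above the reactant at its lowest located minimum at ωB97M-V/def2-TZVP//B3LYP-D3(BJ)/def2-SVP in the gas phase.

What happens when the vibrations enter? With zero-point energy included, you read a barrier that comes to 27.6 kcal/mol in electronic energy with zero-point energy above the reactant at its lowest located minimum at ωB97M-V/def2-TZVP//B3LYP-D3(BJ)/def2-SVP in the gas phase.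

And enthalpy? Here you have a barrier that comes to 27.6 kcal/mol in enthalpy above the reactant at its lowest located minimum at ωB97M-V/def2-TZVP//B3LYP-D3(BJ)/def2-SVP in the gas phase.

The free energy of activation is the free energy of the saddle point minus that of the reactant, at a stated temperature and standard state.

The harmonic treatment yields a barrier that comes to 27.3 kcal/mol in free energy (harmonic, 1 atm) above the reactant at its lowest located minimum at ωB97M-V/def2-TZVP//B3LYP-D3(BJ)/def2-SVP in the gas phase.

Does the handling of low modes change the number? Swap in the low-mode treatment and you have a barrier that comes to 27.3 kcal/mol in free energy (low modes after Grimme, 1 atm) above the reactant at its lowest located minimum at ωB97M-V/def2-TZVP//B3LYP-D3(BJ)/def2-SVP in the gas phase.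

And the standard state? Change it and you read a barrier that comes to 27.3 kcal/mol in free energy (low modes after Grimme, 1 M) above the reactant at its lowest located minimum at ωB97M-V/def2-TZVP//B3LYP-D3(BJ)/def2-SVP in the gas phase. The harmonic counterpart is a barrier that comes to 27.3 kcal/mol in free energy (harmonic, 1 M) above the reactant at its lowest located minimum at ωB97M-V/def2-TZVP//B3LYP-D3(BJ)/def2-SVP in the gas phase.

Where does the step lead, once the two product molecules stand at the end of the path?

The step ends with a reaction energy of 7.5 kcal/mol in electronic energy between the minima at the two ends of the path at ωB97M-V/def2-TZVP//B3LYP-D3(BJ)/def2-SVP in the gas phase.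

The same ends also carry a reaction energy of -1.0 kcal/mol in electronic energy between the minima at the two ends of the path at B3LYP-D3(BJ)/def2-SVP in the gas phase.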